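`O=[S:8]1(=O)[CH2:7][C:2](C(F)F)=[CH:9][C@@H:4]1c1ccccc1`

Sitting on this ring are a phenyl group on C4 and a difluoromethyl group on C2, and the reaction as drawn is `O=[S:8]1(=O)[CH2:7][C:2](C(F)F)=[CH:9][C@@H:4]1c1ccccc1>>O=[S:8]=O.FC(F)[C:2](=[CH2:7])/[CH:9]=[CH:4]/c1ccccc1`. The drawn ring has five atoms: S8, C7, C2, C9 and C4. S8 is a sulfone sulfur with two oxygens, and it is bonded to two carbons, C7 and C4. Those two carbons differ: C7 is a plain methylene with two hydrogens, whereas C4 bears one hydrogen and the phenyl group and is the one stereocentre in the drawing. C2 and C9 carry the ring's double bond, with the difluoromethyl group on C2 and one hydrogen on C9. C7 therefore stands next to the carbon with the difluoromethyl group, and C4 stands next to C9.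

The right-hand side of the arrow shows what has to happen. S8 leaves with its two oxygens as `O=[S:8]=O`, so C7-S8 and C4-S8 break. The four ring carbons left behind make up the diene `[CH2:7]=[C:2](/[CH:9]=[CH:4]/c1ccccc1)C(F)F`. C2-C9 drops to a single bond, and C7-C2 and C9-C4 rise to double bonds. C2-C9 is now the single bond in the middle of the diene, with a methylene end at C7 and the phenyl group at the other end, on C4. The drawing has C9-C4 trans, and no stereocentre remains at C4.

What does it cost in energy to open this ring in one step?

Each number in a solvent rests on single points at the gas-phase geometries, in electronic energy at B3LYP-D3(BJ)/def2-SVP, and is set against the gas phase; the barrier is counted from the minimum at the reactant end of the path; up to 0.5 kcal/mol counts as about the same. The calculation gives the loss of sulfur dioxide from this ring a barrier of 15.3 kcal/mol in the gas phase. S8 carries its two oxygens on both sides of the arrow. In the conductor-like model acetonitrile raises the barrier by 0.9 kcal/mol and toluene raises it by 0.5 kcal/mol: the second counts as about the same as in the gas phase. C4 carries the phenyl group on both sides of the arrow. In SMD acetonitrile raises the barrier by 0.8 kcal/mol and toluene raises it by 0.1 kcal/mol: the second counts as about the same as in the gas phase. C2 holds its difluoromethyl group on both sides of the arrow as well. The conductor-like model and SMD lie within 0.5 kcal/mol of each other in the barrier, for each solvent. The charges are IAO charges. The labelled atoms are S8, the two carbons C7 and C4 bonded to it, and the ring alkene carbons C2 and C9; C7-S8 and C4-S8 break, C7-C2 and C9-C4 rise to double bonds, and C2-C9 drops to a single bond. Signs aside, the labelled atoms bear 0.57 e less charge at the transition state than at the reactant end of the path. In every 100 steps computed alike whose labelled atoms bear over 0.10 e less charge, signs aside, at the transition state, acetonitrile in the conductor-like model lowers the barrier in 31, raises it in 34 and leaves it about the same in 35: this step belongs to the 34 with the higher barrier; in SMD acetonitrile raises this step's barrier. This step's gas-phase barrier is better taken from ωB97M-V/def2-TZVP, which on the same geometries gives 29.2 kcal/mol.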